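We begin with what the forecaster could see: the two structures on the board, the bonds that change, the level, the medium and what was asked. It could see no number of the calculation. So let us write the step down as it saw it: `CO[C@H:7]([CH2:5][CH:8]=[CH2:6])[C:3](F)=[CH2:1]>>CO/[CH:7]=[C:3](\F)[CH2:1][CH2:6][CH:8]=[CH2:5]`. As drawn, from left to right, this step is a Cope rearrangement.

Let us read the left side slowly. C7 carries the methoxy group and stands between C5 and C3. C3 carries the fluorine and is double bonded to C1, while C8 is double bonded to C6 and single bonded to C5. Reading across the arrow, C6-C1 forms and C5-C7 breaks. C8-C5 and C7-C3 rise to double bonds, and C6-C8 and C3-C1 drop to single bonds.

From these structures the forecaster reasoned that the methoxy group on C7 would push electron density into the weakening C5-C7 bond. The group should also help carry the partial radical or cationic character expected at C7 as that bond stretches. With that help the barrier should come out lower than for the bare parent diene. A group of this kind should also give a looser, more dissociated saddle point. The forecaster expected C5-C7 to be stretched past C6-C1 at the saddle point, and it expected both to lie well beyond a normal single bond. The forecaster judged the step clearly exothermic from the fluorinated enol ether in the product. The forecaster concluded from that and the loose geometry that the transition state would be early.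

Now we turn to the calculation, and we fix the convention before any energy goes on the board: unless something else is named, an energy here is an electronic energy at PBE0-D3(BJ)/def2-TZVP on geometries from B3LYP-D3(BJ)/def2-SVP in the gas phase and a barrier is counted from the reactant at its lowest located minimum. For the step as a whole we write down a reaction energy of 1.3 kcal/mol at PBE0-D3(BJ)/def2-TZVP//B3LYP-D3(BJ)/def2-SVP in the gas phase, in electronic energy, between the reactant and the product, each at its lowest located minimum. The forecast that the step would be clearly exothermic does not hold at this level. And how high is the climb between the two ends? The calculation gives a 37.4 kcal/mol barrier at PBE0-D3(BJ)/def2-TZVP//B3LYP-D3(BJ)/def2-SVP in the gas phase, in electronic energy, above the reactant at its lowest located minimum. The blind forecast of 29.0 kcal/mol for the barrier in electronic energy above the reactant at its lowest located minimum at PBE0-D3(BJ)/def2-TZVP//B3LYP-D3(BJ)/def2-SVP in the gas phase came out 8.4 kcal/mol too low.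

Next we sketch the saddle point itself. There the reacting atoms form a ring of six atoms, a chair. We take the breaking bond and start from C5-C7 at 1.54 Å at the reactant end of the path. The optimised structure of the saddle point then has C5-C7 at 2.08 Å at the transition state. The forecast of 2.12 Å for C5-C7 came out 0.04 Å too long, which counts as a hit. The forming bond finishes up as C6-C1 at 1.55 Å at the product end of the path, and on the saddle point we mark C6-C1 at 2.14 Å at the transition state. The forecast of 2.05 Å for C6-C1 came out 0.09 Å too short, which counts as a hit. Setting the two side by side on the board, C6-C1 at the transition state, 2.14 Å, is longer than C5-C7, 2.08 Å. The forecast that C5-C7 would be stretched past C6-C1 does not hold.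

Lengths are one measure, and bond orders give us another. The charges are IAO charges and the bond orders are of Wiberg's kind, in the IAO basis, at B3LYP-D3(BJ)/def2-SVP. For the two bonds we have been following, the calculation has C5-C7 with a bond order of 0.46 at the transition state and C6-C1 with a bond order of 0.42. Around the ring we also find C8-C5 with a bond order of 1.42 and C7-C3 with a bond order of 1.29. The remaining pair is C6-C8 with a bond order of 1.48 and C3-C1 with a bond order of 1.45. Along the path the bonds change in one stage. So how far has each bond come? C6-C1 stands at 43% of its change in bond order at the transition state, and C5-C7 stands at 53% of its change in bond order. Taking the pair, the two forming and breaking bonds have made 48% of their change in bond order on average. The blind forecast that the transition state would be early does not hold: the saddle point is central.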